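What has to be made and broken in `COC(=O)[CH2:2][CH2:3][Se@@:1](C)=[O:4]>>COC(=O)[CH:2]=[CH2:3].C[Se:1][OH:4]`, and how far does the barrier of this step move between two kinds of calculation?

Start with the bonds: H2-O4 has to form, while H2-C2 and C3-Se1 have to break. As drawn, from left to right, this step is a selenoxide syn elimination.

Now take the one molecule on the left, `COC(=O)[CH2:2][CH2:3][Se@@:1](C)=[O:4]`. It is a methyl ester with a chain of two carbons attached to the carbonyl carbon. C2 is the carbon next to the carbonyl group: it carries the ester group, H2 and a second hydrogen, and it is bonded to C3. C3 is a methylene group that links the chain to Se1. Se1 is the selenium of the selenoxide: it bears C3, a methyl group and O4. It is drawn with a double bond to O4, with a defined configuration and with no formal charges.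

One molecule enters this step and two leave it. H2 passes from C2 to O4, and C3 parts from Se1. Two further bonds change their order: Se1-O4 drops to a single bond, and C2-C3 rises to a double bond. At the saddle point, H2, O4, Se1, C3 and C2 form a ring of five atoms, with the ester carbonyl group s-trans to the forming C2-C3 double bond.

On the right stand `[CH2:3]=[CH:2]C(=O)OC`, methyl acrylate, with the ester group on C2 of its new alkene, and `C[Se:1][OH:4]`, in which Se1 keeps its methyl group and O4 now bears the former H2.

Geometries from B3LYP-D3(BJ)/def2-SVP; on them electronic energies in the gas phase, barriers from the reactant at its lowest located minimum. +0.9 kcal/mol: by so much this step's barrier moves from M06-2X/def2-TZVP, 20.1 kcal/mol, to ωB97M-V/def2-TZVP, 21.0 kcal/mol. Its class, 35 steps computed alike, has a median of +0.9 kcal/mol for that change, with eight of ten from +0.4 kcal/mol to +1.1 kcal/mol: this step lies inside that span. A next step of this class computed alike: its barrier at M06-2X/def2-TZVP plus the class's median, give or take 0.5 kcal/mol, is what to expect at ωB97M-V/def2-TZVP: it held in eight of ten or more of these steps. For this step too the sum came within the allowance: 21.0 kcal/mol, 0.0 kcal/mol from its barrier at ωB97M-V/def2-TZVP; without the median added the miss is 0.9 kcal/mol; this step is itself among the 35 steps counted.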